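How high is the wall between the two sides of `C[S@@H+:5][Si-:2](c1c(F)c(F)c(F)c(F)c1F)c1c(F)c(F)c(F)c(F)c1F>>C[S:5][SiH:2](c1c(F)c(F)c(F)c(F)c1F)c1c(F)c(F)c(F)c(F)c1F`? The step drawn here, read from left to right, is a shift of a hydrogen from sulfur to silicon in the Lewis adduct of a silylene with a single thiol molecule, the second half of the insertion into the S-H bond, computed in the gas phase.

I read the left side. S5 carries a methyl group and H5, and it is drawn with a plus sign. Si2 is drawn with a minus sign and carries two pentafluorophenyl rings, each with five fluorine atoms. S5 and Si2 are joined on both sides of the arrow. On the right side both signs are gone, and the former H5 sits on Si2. So Si2-H5 forms and S5-H5 breaks. H5 only has to cross from one neighbour to the other. That gives me three open questions. Where is H5 at the saddle point? Which of the two bonds has come further there? Which atom gives up electrons on the way? I fix my terms now: by bond order is meant the Wiberg bond order in the IAO basis, by charge the IAO charge, at B3LYP-D3(BJ)/def2-SVP.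

I start with the position of H5. The optimised structure has 1.65 Å for Si2-H5 and 1.63 Å for S5-H5 at the transition state. For scale, I take an S5-H5 distance of 1.35 Å at the reactant end of the path and an Si2-H5 distance of 1.48 Å at the product end of the path. I turn to the bonding. The transition state has a bond order of 0.52 for Si2-H5 at the transition state and a bond order of 0.44 for S5-H5. Si2-H5 has made 58% of its change in bond order, and S5-H5 has made 57% of its change in bond order. I ask again which bond has come further. At the transition state, Si2-H5 and S5-H5 are about equally far along. Where on the path does that put the structure? The saddle point is central, and the path runs in one stage. The link between the two heavy atoms needs a look too. In the calculation, the same structure has a bond order of 0.80 for Si2-S5 at the transition state.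

Next, the electrons. Si2 carries a charge of 0.32 e on Si2 at the reactant end of the path and then a charge of 0.50 e on Si2 at the transition state. S5 carries a charge of 0.23 e on S5 at the reactant end of the path and then a charge of -0.01 e on S5 at the transition state. That leaves the motion itself. The saddle point has a single imaginary frequency of 889i cm-1. S5-H5 makes up 71% of the stretching of the two forming and breaking bonds in the imaginary mode.

I come back to my opening question. Unless something else is named, an energy here is an electronic energy at ωB97M-V/def2-TZVP on geometries from B3LYP-D3(BJ)/def2-SVP in the gas phase and a barrier is counted from the minimum at the reactant end of the path. The calculation gives a 23.5 kcal/mol barrier at ωB97M-V/def2-TZVP//B3LYP-D3(BJ)/def2-SVP in the gas phase, in electronic energy, above the minimum at the reactant end of the path. One thing remains: where does the step end? It ends at a reaction energy of -41.5 kcal/mol at ωB97M-V/def2-TZVP//B3LYP-D3(BJ)/def2-SVP in the gas phase, in electronic energy, between the minima at the two ends of the path.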